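`CC[N+:7](=[CH2:8])[O-:5].NC(=O)[CH:6]=[CH2:4]>>CC[N:7]1[CH2:8][C@@H:6](C(N)=O)[CH2:4][O:5]1`

`C=CC[N+:7](=[CH2:8])[O-:5].NC(=O)[CH:6]=[CH2:4]>>C=CC[N:7]1[CH2:8][C@H:6](C(N)=O)[CH2:4][O:5]1`

Read from left to right, both reactions drawn here are of one class: each is a 1,3-dipolar cycloaddition of a nitrone to an alkene.

Apart from the hand drawn at C6, which is arbitrary because each reaction gives both enantiomers, one thing changes between the two drawings: the group on N7 is ethyl in the ethyl member and allyl in the allyl member. Each member starts from a nitrone and the same alkene. In the nitrone, N7 carries the positive charge, is double-bonded to the methylene carbon C8 and single-bonded to O5, which carries the negative charge. C8, N7 and O5 are the three atoms of the dipole, with N7 in the middle. The alkene has the double bond C6-C4; C6 bears the carbamoyl group and C4 is the methylene end. In both members two new bonds form: C8-C6 and O5-C4. C8-N7 drops to a single bond, and C6-C4 drops to a single bond. No pair of atoms joined in the reactants comes apart as drawn. The varied group sits on N7 itself: the middle atom, which gains no new bond partner, directly next to C8 and O5, which do. Ethyl is a saturated chain of two carbons; allyl is a chain of three carbons with its own carbon-carbon double bond, untouched in the drawn product. Each product is a five-membered ring of N7, C8, C6, C4 and O5, an isoxazolidine, with the carbamoyl group on C6 and the varied group on N7.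

One set of geometries, from the gas phase, serves both media; the kind of energy and the level stay the same throughout: electronic energy, at B3LYP-D3(BJ)/def2-SVP; a gap is called only where it is larger than 1.0 kcal/mol; both members' barriers are counted from the separated molecules. The members are compared by their exo transition states, and the endo ones are left out.

The barriers in the gas phase are 5.7 kcal/mol for the ethyl member and 4.2 kcal/mol for the allyl member; the allyl member's is the lower by 1.5 kcal/mol.

In a conductor-like polarizable continuum model of toluene, the ethyl member has a barrier of 7.3 kcal/mol and the allyl member one of 6.0 kcal/mol, a gap of 1.3 kcal/mol with the allyl member as the lower.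

Set against the gas phase, the conductor-like model of toluene moves the ethyl member's barrier by +1.6 kcal/mol and the allyl member's by +1.8 kcal/mol; the gap between the two, counted as the allyl member's barrier less the ethyl member's, changes from -1.5 kcal/mol to -1.3 kcal/mol, by 0.2 kcal/mol.

Over 211 counted pairs, made of 286 reactions of this class, barriers move by 1.6 kcal/mol in the median, gaps by 0.3 kcal/mol, each taken without its sign; in eight of ten pairs the gap moves by 0.5 kcal/mol at most; among the 136 pairs with a called gap in the gas phase the order is the same in the conductor-like model of toluene for 125, the other way round for none and too close to call for 11; the count takes in this pair too.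

Where a further pair of the class comes in, the estimate of the gap in the conductor-like model of toluene is the gap in the gas phase, to within 0.5 kcal/mol in eight cases of ten; the barriers themselves move at least twice as far: 1.6 kcal/mol in the median against 0.3 kcal/mol; the 0.5 kcal/mol comes from the spread of the gaps' moves and says nothing of the error of the continuum model.

For this pair the gap's move is 0.2 kcal/mol: within the 0.5 kcal/mol that covers eight cases of ten; the order of the two holds, with the allyl member the lower in the gas phase as in the conductor-like model of toluene.

How often such an estimate holds was counted on some computed cases of the class; for further cases it may hold less often.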